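`N#C[C:10]#[N+:3][CH-:7][C:5]1=[C:1]([CH3:9])CCCC1>>N#C/[CH:10]=[N:3]/[CH:7]=[C:5]1/CCCC[C:1]1=[CH2:9]`

`c1coc([C:10]#[N+:3][CH-:7][C:5]2=[C:1]([CH3:9])CCCC2)c1>>c1coc(/[CH:10]=[N:3]/[CH:7]=[C:5]2/CCCC[C:1]2=[CH2:9])c1`

Taken from left to right as drawn, each of the two reactions is a [1,6] shift of hydrogen from a methyl group, cis to the dipole on the far carbon of the vinyl group, to the nitrile carbon of a C-vinyl nitrile ylide, giving a 2-azatriene.

What stays the same in the cyano member and the 2-furyl member is the six-membered carbon ring and the atoms that react on it. On the left-hand side of each reaction, a ring double bond joins C1 and C5. C1 bears the methyl carbon C9, and H9 is one of its hydrogens. C5 bears C7, a carbon with one hydrogen and a formal negative charge. C7 is bonded to N3, which has a formal positive charge and a triple bond to C10. The right-hand side of each reaction is a neutral molecule on that same ring. The drawn changes are common to both members: H9-C10 forms and H9-C9 breaks. C9-C1 rises to a double bond, leaving a methylene end on the ring. C5-C7 rises to a double bond. C1-C5 drops to a single bond. The triple bond at C10 appears as a double bond to N3 on the right-hand side, and both formal charges are gone. The one group that differs stands on C10: a cyano group in the cyano member, and in the 2-furyl member a 2-furyl group, bonded through the ring carbon next to its oxygen. On both sides of each reaction this group sits directly on C10, an atom whose bonds change. On the right-hand side, C10 carries the group, the former H9 and the double bond to N3.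

Two reaction energies within 1.0 kcal/mol of each other are too close to call; otherwise the more negative one is named as the lower; one definition serves both members: right-hand side less left-hand side, taken between the reactant and the product, each at its lowest located minimum; the structures of reactants and products were optimised once, at B3LYP-D3(BJ)/def2-SVP, and their harmonic frequencies come from that level too; what is compared throughout is the reaction energy at B3LYP-D3(BJ)/def2-SVP in the gas phase; the zero-point-corrected energy of a molecule is its electronic energy together with what its harmonic vibrations hold at absolute zero.

The cyano member's reaction energy in electronic energy amounts to -17.1 kcal/mol, the 2-furyl member's to -20.4 kcal/mol; the 2-furyl member's reaction energy is the lower of the two, by 3.3 kcal/mol.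

Taken in the zero-point-corrected energy, the reaction energy is -16.5 kcal/mol in the cyano member's case and -19.6 kcal/mol in the 2-furyl member's, so that the 2-furyl member lies 3.1 kcal/mol lower.

The difference, the 2-furyl member's reaction energy less the cyano member's, is what a formal exchange would cost or give: the 2-furyl member's reaction forwards together with the cyano member's backwards.

The cyano member's reaction energy shifts by +0.6 kcal/mol between electronic energy and the zero-point-corrected energy; the 2-furyl member's shifts by +0.8 kcal/mol; that takes the difference from -3.3 kcal/mol to -3.1 kcal/mol: a change of 0.2 kcal/mol.

For this class the count runs over 123 pairs, which draw on 113 reactions: this change of the kind of energy shifts a reaction energy by 1.0 kcal/mol and the difference within a pair by 0.2 kcal/mol, median sizes; in eight pairs out of ten the difference changes by at most 0.3 kcal/mol; ranking is possible in electronic energy for 88 pairs: in the zero-point-corrected energy the ranking comes out the same in 85, opposite in none, too close to call in 3; this pair is one of the pairs counted for the class.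

On a further pair from this class, take the difference as it stands in electronic energy and use that value in the zero-point-corrected energy: eight pairs out of ten stay within 0.3 kcal/mol; the ranking is kept in 85 of 88 ranked pairs; one reaction energy alone shifts by 1.0 kcal/mol in the median, at least double the 0.2 kcal/mol of a difference; agreement between the two settings is counted; the accuracy of the harmonic treatment is a separate matter.

In this pair the difference changes by 0.2 kcal/mol, within the rule's 0.3 kcal/mol; and the 2-furyl member keeps the lower reaction energy from electronic energy to the zero-point-corrected energy.

How often such an estimate holds was counted on some computed cases of the class; for further cases it may hold less often.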